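The case concerns two small molecules, `[CH:6]#[N+:4][CH2-:7]` and `C[C:2](C)=[CH:1]C(F)(F)F`. In the three-atom partner the chain runs from C6, a carbon with one hydrogen, through N4, which carries the formal positive charge, to C7, a methylene end with the formal negative charge. In the alkene the double bond joins C2, which bears two methyl groups, to C1, which bears one hydrogen and the trifluoromethyl group. Each end of the chain can bond to either alkene carbon, so two orientations exist. Path 2, `[CH:6]#[N+:4][CH2-:7].C[C:2](C)=[CH:1]C(F)(F)F>>C[C:2]1(C)[CH2:7][N:4]=[CH:6][C@H:1]1C(F)(F)F`, joins C6 to C1 and C7 to C2. Path 1, `[CH:6]#[N+:4][CH2-:7].C[C:2](C)=[CH:1]C(F)(F)F>>C[C:2]1(C)[CH:6]=[N:4][CH2:7][C@@H:1]1C(F)(F)F`, joins C6 to C2 and C7 to C1. On each path two bonds form, C1-C2 drops to a single bond, and N4-C6 drops to a double bond. The products are `C[C:2]1(C)[CH2:7][N:4]=[CH:6][C@H:1]1C(F)(F)F` from path 2 and `C[C:2]1(C)[CH:6]=[N:4][CH2:7][C@@H:1]1C(F)(F)F` from path 1. Each contains a five-membered ring with one nitrogen atom. In the ring of path 2 the dimethyl carbon C2 is bonded to C7; in that of path 1 it is bonded to C6.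

From these structures the forecaster reasoned that C7 would be the nucleophilic end of the chain and C6 the electrophilic one, which is probably mistaken, since in a simple nitrile ylide like this the nucleophilic end is usually the nitrile carbon, C6. It expected the methyl groups on C2 to push density toward C1 and the trifluoromethyl group on C1 to pull density away from C2. That should make C2 the electrophilic alkene carbon and C1 the nucleophilic one. On the forecaster's premises, electronic matching would then call for C7 to bond to C2 and C6 to bond to C1, the pairing of path 2. On path 1 the termini would, on that view, be crossed, with charge developing in the wrong places. The forecaster expected that path 2 would have the lower barrier. It reasoned that the two methyl groups on C2 would trim the gap between the paths without outweighing the supposed mismatch on path 1.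

What follows is electronic energy at ωB97M-V/def2-TZVP on geometries from B3LYP-D3(BJ)/def2-SVP in the gas phase, with each barrier counted from the separated molecules, wherever nothing else is named. The blind forecast that path 2 would have the lower barrier does not hold: the barrier in electronic energy above the separated molecules at ωB97M-V/def2-TZVP//B3LYP-D3(BJ)/def2-SVP in the gas phase on path 1, 5.8 kcal/mol, is lower than that on path 2, 7.8 kcal/mol. On the size of the gap, the blind forecast of 2.0 kcal/mol for the gap by which path 2 would lie below the other, both barriers taken in electronic energy above the separated molecules at ωB97M-V/def2-TZVP//B3LYP-D3(BJ)/def2-SVP in the gas phase, came out 4.0 kcal/mol too large.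

The transition states can now be followed one at a time. The charges are IAO charges and the bond orders are of Wiberg's kind, in the IAO basis, at B3LYP-D3(BJ)/def2-SVP. For the pairing of C7 with C2, C6-C1 has covered 23% of the way to its product bond order at the transition state of path 2, and C7-C2 has covered 25% of the way to its product bond order. C7-C2 and C6-C1 are about equally far along at the transition state of path 2. For the pairing of C7 with C1, C6-C2 has covered 26% of the way to its product bond order at the transition state of path 1, and C7-C1 has covered 21% of the way to its product bond order. Across the pair, the transition state is early in both paths. In the calculation, path 1 is favoured over path 2, of the paths computed, and the barrier in electronic energy above the separated molecules at ωB97M-V/def2-TZVP//B3LYP-D3(BJ)/def2-SVP in the gas phase of path 1 lies 2.0 kcal/mol below that of path 2.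

What do the two saddle points show in their charges? At the hydrogen-bearing end of the chain, the charge on C6 at the transition state of path 2, -0.09 e, and that at the transition state of path 1, -0.11 e, are about the same. The methylene end shows C7 with a charge of -0.24 e at the transition state of path 2, beside C7 with a charge of -0.22 e at the transition state of path 1. Path 2 places on the alkene carbons C1 with a charge of -0.23 e at the transition state of path 2 and C2 with a charge of 0.02 e. Path 1 places on them C1 with a charge of -0.28 e at the transition state of path 1 and C2 with a charge of 0.06 e.

The products come next: the reaction energy in electronic energy between the separate, relaxed molecules of the two sides at ωB97M-V/def2-TZVP//B3LYP-D3(BJ)/def2-SVP in the gas phase on path 2, -74.9 kcal/mol, is higher than that on path 1, -76.1 kcal/mol. A last comparison sets the two barriers side by side once more: the barrier in electronic energy above the separated molecules at B3LYP-D3(BJ)/def2-SVP in the gas phase on path 1, 2.6 kcal/mol, is lower than that on path 2, 4.3 kcal/mol.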